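`CO[C:8](=[CH2:7])[CH-:5][N+:6](C)=[CH2:2]>>CO[C:8]1=[CH:5][N:6](C)[CH2:2][CH2:7]1`

`C[N+:6]([CH-:5][C:8](C1CCC1)=[CH2:7])=[CH2:2]>>C[N:6]1[CH:5]=[C:8](C2CCC2)[CH2:7][CH2:2]1`

The pair shown is made of two reactions of a single class: each time, from left to right as drawn, a 1,5-electrocyclisation of a C-vinyl azomethine ylide.

The single change between the two structures is the group on C8: the methoxy member carries a methoxy group there, bound through its oxygen, and the cyclobutyl member carries a cyclobutyl ring, bound through one ring carbon. The rest of this account is common to both members. The left-hand side is an open chain, neutral overall, with two formal charges: N6 bears the plus charge and C5, the carbon next to it, the minus charge. Along the chain, C2 is a methylene end double-bonded to N6, N6 is bound to C5, C5 to C8, and C8 is double-bonded to the methylene end C7. The right-hand side is a neutral five-membered ring with one nitrogen. C2-C7 forms and closes that ring, which runs N6, C5, C8, C7, C2. N6-C2 drops to a single bond. C8-C7 drops to a single bond. C5-C8 rises to a double bond. Both formal charges are gone. The changed group sits directly on C8 on each side: on the left-hand side on a carbon of the C8-C7 double bond, on the right-hand side on a ring carbon of the C5-C8 double bond.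

At neither level is a structure relaxed again: reactants and products stand as optimised at B3LYP-D3(BJ)/def2-SVP; a reaction energy is, for both members, the difference between the reactant and the product, each at its lowest located minimum, left-hand side subtracted from right-hand side; lower means more negative or less positive, and a lower member is named only where the two differ by more than 1.0 kcal/mol; gas phase and electronic energy are common to the four reaction energies.

The methoxy member has a reaction energy of -34.7 kcal/mol at B3LYP/def2-SVP, the cyclobutyl member one of -39.9 kcal/mol; the difference comes to 5.2 kcal/mol, and the lower value belongs to the cyclobutyl member.

For the reaction energy at B3LYP-D3(BJ)/def2-SVP the calculation returns -35.0 kcal/mol for the methoxy member and -39.6 kcal/mol for the cyclobutyl member: a difference of 4.6 kcal/mol, and the cyclobutyl member lies lower.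

Subtracting the methoxy member's reaction energy from the cyclobutyl member's gives the energy of a formal exchange: the cyclobutyl member's reaction forwards, the methoxy member's backwards.

As the level changes, the methoxy member's reaction energy shifts by -0.3 kcal/mol, the cyclobutyl member's by +0.3 kcal/mol: the difference goes from -5.2 kcal/mol to -4.6 kcal/mol, a change of 0.6 kcal/mol.

From 112 reactions of this class 154 pairs were formed and counted: by size, reaction energies shift by 0.6 kcal/mol in the median and differences change by 0.2 kcal/mol; eight in ten differences change by no more than 0.8 kcal/mol; a lower member is named at B3LYP/def2-SVP in 129 pairs; at B3LYP-D3(BJ)/def2-SVP that member stays lower in 126, gives way in none, and the call is too close in 3; the pairs counted for the class include this pair.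

Given a further pair from this class, the difference at B3LYP/def2-SVP serves as the estimate at B3LYP-D3(BJ)/def2-SVP, to within 0.8 kcal/mol eight times out of ten; of the 129 ranked pairs the ranking survives in 126; a difference changes by 0.2 kcal/mol in the median, a reaction energy on its own shifts by 0.6 kcal/mol: at least twice as much; what is measured is the change of level, not the error of either level.

This pair's own difference changes by 0.6 kcal/mol between the two settings, within the rule's 0.8 kcal/mol; at B3LYP/def2-SVP as at B3LYP-D3(BJ)/def2-SVP, the lower reaction energy belongs to the cyclobutyl member.

How often such an estimate holds was counted on some computed cases of the class; for further cases it may hold less often.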